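Student: How high is the barrier when ethoxide displaces bromide from bromomethyl methyl ether, and what does the transition state look like?

Tutor: Let me start with a forecaster who saw only the drawn structures. The forecaster thought at once of a bimolecular substitution at a saturated carbon. It reasoned that the nucleophile would come in at the carbon from the side opposite the leaving bromide. The forecaster reasoned that the ether oxygen next to the carbon could lend a lone pair to the orbital emptying there. That help was expected to ease the loosening of the carbon-bromine bond and to bring the barrier down. The forecaster argued that the same help should stretch the carbon-bromine distance beyond its normal length, and that the distance from the incoming oxygen to the carbon would still be long. It thought that an alkoxide would stay reactive in a polar aprotic medium, and that bromide would leave readily. The forecaster assumed that the reaction would release much energy. The forecaster concluded that the transition state should be early.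

Now to the molecules themselves. The reaction as drawn is `CC[O-:2].CO[CH2:4][Br:9]>>CC[O:2][CH2:4]OC.[Br-:9]`. To fix the names, partner A is `CC[O-:2]`, which bears O2, and partner B is `CO[CH2:4][Br:9]`, which bears C4 and Br9. Reading the structures, O2 carries the formal negative charge. C4 is a methylene carbon bonded to the ether oxygen and to Br9. Two bonds change: O2-C4 forms and C4-Br9 breaks, and the products are `CCOCOC` and `[Br-]`.

The geometry comes before any energy. The optimised saddle point has a single imaginary frequency of 154i cm-1. On the side of the nucleophile it shows O2-C4 measuring 2.73 Å at the transition state. On this distance, the forecast of 2.10 Å for O2-C4 is 0.63 Å shorter than the calculated value. For scale, the finished acetal has O2-C4 measuring 1.40 Å at the product end of the path.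

Next comes the leaving group. The path starts with C4-Br9 measuring 2.12 Å at the reactant end of the path, and at its top the calculation finds C4-Br9 measuring 2.28 Å at the transition state. The forecast of 2.40 Å for C4-Br9 is 0.12 Å longer than the calculated value and counts as a hit.

How far have the two bonds come in electronic terms? A word on definitions is needed here: by bond order is meant the Wiberg bond order in the IAO basis, by charge the IAO charge, at B3LYP-D3(BJ)/ma-def2-SVP (with p functions on hydrogen). The saddle point has O2-C4 with a bond order of 0.09 at the transition state and C4-Br9 with a bond order of 0.61. Counted as progress, on average the two forming and breaking bonds stand at 13% of their change in bond order. Concerning the place of the saddle point along the path, the blind forecast that the transition state would be early holds: the saddle point is early.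

Your question about the height remains. A convention must come before it: what follows is electronic energy at ωB97M-V/def2-TZVP on geometries from B3LYP-D3(BJ)/ma-def2-SVP (with p functions on hydrogen) in a conductor-like polarizable continuum model of acetonitrile wherever nothing else is named, with each barrier counted from the complex of the two partners; the geometries were optimised in that medium too. From one end of the path to the other, the computed change is a reaction energy of -54.8 kcal/mol in electronic energy between the minima at the two ends of the path at ωB97M-V/def2-TZVP//B3LYP-D3(BJ)/ma-def2-SVP (with p functions on hydrogen) in a conductor-like polarizable continuum model of acetonitrile. The climb out of the complex comes out as a barrier in electronic energy above the complex of the two partners at ωB97M-V/def2-TZVP//B3LYP-D3(BJ)/ma-def2-SVP (with p functions on hydrogen) in a conductor-like polarizable continuum model of acetonitrile that comes to 4.2 kcal/mol. As to that height, the blind forecast of 10.0 kcal/mol for the barrier in electronic energy above the complex of the two partners at ωB97M-V/def2-TZVP//B3LYP-D3(BJ)/ma-def2-SVP (with p functions on hydrogen) in a conductor-like polarizable continuum model of acetonitrile lies 5.8 kcal/mol over the calculated value.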